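Let us stand at the board with what the forecaster has in hand: the structures, the bonds that change, the level and the medium. It sees no number from the calculation, and we keep the numbers covered until its reasoning is on the board. Here is the step as drawn: `CC(C)C[C:7]1=[CH:2][CH2:3][CH:4]=[C:5](C)[CH2:11]1>>CC(C)C[c:7]1[cH:2][cH:3][cH:4][c:5](C)[cH:11]1.[H][H]`.

The step drawn here, read from left to right, is a loss of dihydrogen from a cyclohexa-1,4-diene to an arene.

We read the ring before anything else. It has six members. C7 carries the isobutyl group and C5 carries the methyl group. C7 is double-bonded to C2, and C5 is double-bonded to C4. That leaves two methylene carbons: C3 stands between C2 and C4, and C11 stands between C5 and C7. H3 sits on C3 and H11 sits on C11. H3-H11 forms, while H3-C3 and C11-H11 break.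

The forecaster reasoned that the two hydrogens would leave in one event, with both carbon-hydrogen bonds breaking as the new bond between the hydrogens formed. It reasoned that two carbon-hydrogen bonds, which it mistook for strong ones though they are doubly allylic and weak as carbon-hydrogen bonds go, would have to stretch before the ring felt any gain, and that this stretching would set the barrier. The forecaster judged the two alkyl groups too mild and too remote to count for much in that barrier. At the saddle point the carbon-hydrogen bonds should be clearly stretched. The distance between the hydrogens should be close to its final value yet still elongated. The forecaster expected a transition state roughly midway along, with breaking and forming both advanced and neither complete. The forecaster judged that look central.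

Now we uncover the calculation. What follows is electronic energy at ωB97M-V/def2-TZVP on geometries from B3LYP-D3(BJ)/def2-SVP in the gas phase wherever nothing else is named, with each barrier counted from the minimum at the reactant end of the path. How high is the climb? It comes out as a 50.3 kcal/mol barrier in electronic energy above the minimum at the reactant end of the path at ωB97M-V/def2-TZVP//B3LYP-D3(BJ)/def2-SVP in the gas phase. The blind forecast of 46.0 kcal/mol for the barrier in electronic energy above the minimum at the reactant end of the path at ωB97M-V/def2-TZVP//B3LYP-D3(BJ)/def2-SVP in the gas phase lies 4.3 kcal/mol under the calculated value. Across the whole step we then have a 1.1 kcal/mol reaction energy in electronic energy between the minima at the two ends of the path at ωB97M-V/def2-TZVP//B3LYP-D3(BJ)/def2-SVP in the gas phase. The path has a single stage.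

Next we draw the geometry, and we begin at C11. We write C11-H11 at 1.11 Å at the reactant end of the path beside C11-H11 at 1.50 Å at the transition state. The forecast of 1.45 Å for C11-H11 is 0.05 Å shorter than the calculated value and counts as a hit. At C3 the calculation has H3-C3 at 1.11 Å at the reactant end of the path and H3-C3 at 1.50 Å at the transition state. H3-C3 at the transition state, 1.50 Å, and C11-H11, 1.50 Å, are about the same. Between the two hydrogens we find H3-H11 at 1.04 Å at the transition state. The forecast of 1.02 Å for H3-H11 is 0.02 Å shorter than the calculated value and counts as a hit. Then comes H3-H11 at 0.76 Å at the product end of the path.

What happens to the electrons along the way? Charges are IAO charges and bond orders are Wiberg bond orders in the IAO basis, at B3LYP-D3(BJ)/def2-SVP. We take the hydrogens one at a time and set H3 with a charge of 0.13 e at the reactant end of the path beside H3 with a charge of 0.02 e at the transition state. Its partner shows H11 with a charge of 0.12 e at the reactant end of the path beside H11 with a charge of 0.03 e at the transition state. On the carbons that carry them we have C3 with a charge of -0.24 e at the reactant end of the path beside C3 with a charge of -0.15 e at the transition state. The other carbon shows C11 with a charge of -0.25 e at the reactant end of the path beside C11 with a charge of -0.17 e at the transition state.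

Now we walk around the ring at the saddle point. The two bonds at C3 show a bond order of 1.19 for C3-C4 and a bond order of 1.19 for C3-C2. The two bonds at C11 show a bond order of 1.17 for C5-C11 and a bond order of 1.17 for C11-C7. The two bonds drawn double in the reactant show a bond order of 1.67 for C4-C5 and a bond order of 1.66 for C7-C2.

How far have the bonds that form and break come by this point? H3-H11 stands at 42% of its change in bond order. H3-C3 stands at 50% of its change in bond order, and C11-H11 stands at 50% of its change in bond order. Along the path H3-C3 and C11-H11 change together. On average the three forming and breaking bonds stand at 47% of their change in bond order at the transition state. On the look of the saddle point, the blind forecast that the transition state would be central holds: the transition state is central.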